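The forecaster could see the drawn structures, the bonds that change, the level and the medium, and it could see no number of the calculation. The step before it was `[BH3-:3][NH3+:9].CC(C)CC[CH:2]=[O:1]>>[BH2:3][NH2:9].CC(C)CC[CH2:2][OH:1]`.

The step drawn here, read from left to right, is a transfer of two hydrogens from an amine borane to a carbonyl group.

Partner A is `[BH3-:3][NH3+:9]`, which bears B3, H3, H9 and N9, and partner B is `CC(C)CC[CH:2]=[O:1]`, which bears O1 and C2.

As drawn, partner A has a boron B3 with a formal negative charge bonded to a nitrogen N9 with a formal positive charge. H3 is bonded to B3 and H9 to N9. In partner B the carbonyl carbon C2 is double-bonded to O1 and carries an alkyl chain. Two bonds must form, H3-C2 and H9-O1, and two must break, B3-H3 and H9-N9; C2-O1 drops to a single bond.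

How high should the barrier be? The forecaster reasoned that the two transfers would be electronically matched, with the hydrogen on boron going to an electrophilic carbon and the hydrogen on nitrogen going to a basic oxygen. It expected the step to release energy, since two strong bonds to carbon and oxygen would be made and the product would gain boron-nitrogen double-bond character, though that bond is drawn single. The forecaster thought that arranging two hydrogens in a ring would raise the barrier somewhat. The forecaster concluded with a single figure for the barrier, counted from the complex of the two partners.

What should the transition state look like? The forecaster expected the hydride transfer to run ahead of the proton transfer. It reasoned that the boron-hydrogen bond should be the weaker one, and that the oxygen should become basic enough for the proton only as the carbonyl pi bond broke. The forecaster pictured H3 moderately stretched toward C2, and it pictured H9 still distant from O1. The forecaster guessed a length for each of the two forming bonds. The forecaster concluded that the transition state would be early, since the step should be exothermic and asynchronous.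

What does the calculation make of the saddle point? The path has a single stage, and the saddle point carries a single imaginary frequency of 838i cm-1.

Where does H3 stand there? The optimised structure has H3-C2 measuring 1.42 Å at the transition state. The forecast of 1.50 Å for H3-C2 is 0.08 Å longer than the calculated value and counts as a hit.

And H9, on its way to the oxygen? The same structure has H9-O1 measuring 1.33 Å. The forecast of 1.55 Å for H9-O1 is 0.22 Å longer than the calculated value.

What happens to the two bonds on partner A? One of them shows H9-N9 measuring 1.04 Å at the reactant end of the path and H9-N9 measuring 1.17 Å at the transition state. The other shows B3-H3 measuring 1.23 Å at the reactant end of the path and B3-H3 measuring 1.36 Å at the transition state.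

How far has each bond changed at the saddle point? By bond order is meant the Wiberg bond order in the IAO basis, by charge the IAO charge, at B3LYP-D3(BJ)/def2-SVP. The bond order of H3-C2 at the transition state, 0.40, is larger than that of H9-O1, 0.32. For the breaking pair, the bond order of H9-N9 at the transition state, 0.58, and that of B3-H3, 0.54, are about the same. Two further bonds show a bond order of 1.38 for C2-O1 at the transition state and a bond order of 0.92 for B3-N9. At the transition state, H9-O1 and H9-N9 are about equally far along, and B3-H3 and H3-C2 are about equally far along at the transition state. Across the set, the four forming and breaking bonds have made 37% of their change in bond order on average at the transition state. The blind forecast that the transition state would be early holds: the transition state is early.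

Which way does charge go between the partners? The gap from the HOMO of partner A to the LUMO of partner B at B3LYP-D3(BJ)/def2-SVP, 6.7 eV, is smaller than the gap from the HOMO of partner B to the LUMO of partner A at B3LYP-D3(BJ)/def2-SVP, 7.1 eV. Across the pair, partner A has given up 0.23 e of charge at the transition state, and partner B has taken up 0.23 e of charge at the transition state.

What does it cost to reach those shapes? Energies are given in enthalpy at ωB97M-V/def2-TZVP//B3LYP-D3(BJ)/def2-SVP in the gas phase, unless something else is named, and a barrier is counted from the complex of the two partners. The electronic distortion energy of partner A at B3LYP-D3(BJ)/def2-SVP in the gas phase, 20.9 kcal/mol, is larger than that of partner B, 14.6 kcal/mol. Between the partners in those shapes the calculation has an electronic interaction energy of -36.0 kcal/mol between the two distorted partners at the transition state at B3LYP-D3(BJ)/def2-SVP in the gas phase.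

How much energy separates the two ends of the path? The step comes out with a -14.0 kcal/mol reaction energy in enthalpy between the minima at the two ends of the path at ωB97M-V/def2-TZVP//B3LYP-D3(BJ)/def2-SVP in the gas phase.

And how high is the saddle point above the complex? With the saddle point and the minima on both sides kept as optimised at B3LYP-D3(BJ)/def2-SVP, the barrier in enthalpy above the complex of the two partners in the gas phase comes to 8.9 kcal/mol at B3LYP-D3(BJ)/def2-SVP, 9.1 kcal/mol at M06-2X/def2-TZVP, 5.8 kcal/mol at PBE0-D3(BJ)/def2-SVP, 11.7 kcal/mol at ωB97X-D/def2-TZVP and 11.9 kcal/mol at ωB97M-V/def2-TZVP. The blind forecast of 21.0 kcal/mol for the barrier in enthalpy above the complex of the two partners at ωB97M-V/def2-TZVP//B3LYP-D3(BJ)/def2-SVP in the gas phase lies 9.1 kcal/mol over the calculated value.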